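What did the forecaster have in front of it? The structures, the bonds that change, the level and the medium. No energy, no length, no bond order. I start from the same place.

The reactant is `[H]/N=[CH:1]\[CH:4]=[C:9](\N)[O:7]C`. I walk along it. C1 is the imine carbon. C1 is joined to C4, and C4 is joined by a double bond to C9. C9 carries an amino group and the methoxy oxygen O7. The products are `[H]/N=[CH:1]\[O:7]C` and `N[C:9]#[CH:4]`. So the chain must come apart. C1-O7 forms. C4-C1 breaks. C9-O7 breaks. The drawn C9-C4 double bond becomes a triple bond in the alkyne fragment. The four reacting atoms C1, C4, C9 and O7 close a ring of four at the transition state. The methoxy group moves from one carbon to another, and the carbon skeleton splits in the same step.

Now the forecast, briefly. The forecaster reasoned that the oxygen lone pair would attack the imine carbon while the electrons of the breaking carbon-carbon bond would flow toward the new triple bond. It thought the amino group would help the old carbon-oxygen bond to loosen, and that the imine nitrogen would make its carbon ready to take up oxygen. The forecaster argued that the reactant's conjugation would be destroyed, so the step should cost energy overall. From that cost it inferred that the transition state would be late. The breaking carbon-carbon bond was expected to be stretched long by then, and the new carbon-oxygen bond was expected to be on its way. For the barrier the forecaster assumed the range of demanding four-centre fragmentations, and it thought the polar substituents would ease it somewhat.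

I turn to the geometry of the saddle point. I take the new bond to oxygen to begin with. The optimised structure has a C1-O7 distance of 1.63 Å at the transition state, against a C1-O7 distance of 1.36 Å at the product end of the path. The blind forecast of 1.85 Å for C1-O7 at the transition state is 0.22 Å longer than the calculated value.

Next the carbon backbone. It starts from a C4-C1 distance of 1.47 Å at the reactant end of the path, and the saddle point shows a C4-C1 distance of 1.58 Å at the transition state. On this length, the forecast of 2.05 Å for C4-C1 is 0.47 Å longer than the calculated value.

The old bond to oxygen remains. The calculation finds a C9-O7 distance of 1.36 Å at the reactant end of the path and a C9-O7 distance of 2.18 Å at the transition state.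

Lengths are one measure. How far has each bond come in bond order? A convention is needed here: bond orders are Wiberg bond orders in the IAO basis and charges are IAO charges, at B3LYP-D3(BJ)/def2-SVP. Then I go bond by bond. C9-O7 has covered 83% of the way to its product bond order at the transition state. C1-O7 has covered 59% of the way to its product bond order. C4-C1 has covered 26% of the way to its product bond order. In sequence, along the path C9-O7 changes before C4-C1, and along the path C4-C1 lags behind C1-O7. Still, along the path the bonds change in one stage. I also note a synchronicity of 0.73 at the transition state. Over the whole set, the three forming and breaking bonds have made 56% of their change in bond order on average at the transition state. Where does that put the saddle point on the path? The blind forecast that the transition state would be late does not hold: the saddle point is central.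

The energies come now. For these, energies are given in electronic energy at ωB97M-V/def2-TZVP//B3LYP-D3(BJ)/def2-SVP in the gas phase, unless something else is named, and a barrier is counted from the minimum at the reactant end of the path. I look at the two ends of the path, where the computed structures give a reaction energy in electronic energy between the minima at the two ends of the path at ωB97M-V/def2-TZVP//B3LYP-D3(BJ)/def2-SVP in the gas phase that comes to 34.7 kcal/mol. How high is the climb to the four-membered ring of reacting atoms? I check another functional on the same geometries and get a barrier in electronic energy above the minimum at the reactant end of the path at M06-2X/def2-TZVP//B3LYP-D3(BJ)/def2-SVP in the gas phase that comes to 90.6 kcal/mol. The value to be judged is a barrier in electronic energy above the minimum at the reactant end of the path at ωB97M-V/def2-TZVP//B3LYP-D3(BJ)/def2-SVP in the gas phase that comes to 88.5 kcal/mol. Set against it, the blind forecast of 52.0 kcal/mol for the barrier in electronic energy above the minimum at the reactant end of the path at ωB97M-V/def2-TZVP//B3LYP-D3(BJ)/def2-SVP in the gas phase lies 36.5 kcal/mol under the calculated value.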